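The forecaster thought first of a three-membered ring that opens while an alkene adds across two of its carbons. What do the drawn structures themselves say? Partner A is `C=[C:3]1[C:6](=O)N1C`, which bears C3 and C6, and partner B is `[CH2:8]=[C:4](C)C`, which bears C4 and C8. The whole change reads `C[C:4](C)=[CH2:8].C=[C:3]1N(C)[C:6]1=O>>C=[C:3]1N(C)[C:6](=O)[CH2:8][C:4]1(C)C`. The ring bond C6-C3 breaks. The bonds C8-C6 and C4-C3 are the new bonds, and the product `C=C1N(C)C(=O)CC1(C)C` holds a five-membered ring.

Which end of the alkene should attack? The forecaster reasoned that the methylene end C8 would go to the carbonyl carbon C6, since positive charge on the alkene would then rest on C4 with its two methyl groups. It reasoned, mistakenly, that the ring nitrogen and the exocyclic methylene group on C3 would spread the charge left behind as C6-C3 weakens; a negative charge on C3 would sit in an in-plane σ orbital, and neither group can delocalise it by resonance. The forecaster expected C8-C6 to be partly formed at the saddle point. It expected C6-C3 to be stretched there but still short of broken. The forecaster judged that ring opening and a good electronic match should keep the barrier moderate, and it thought that the cost would lie in breaking the ring bond and in distorting the alkene. One bond partly made and one partly broken should, the forecaster concluded, put the transition state midway along the path.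

What has to be known before any of this can be weighed? The geometry of the saddle point, where the reacting atoms form a ring of four atoms. The optimised structure has C8-C6 at 1.68 Å at the transition state, against C8-C6 at 1.52 Å at the product end of the path. On this forming bond, the blind forecast of 2.20 Å for C8-C6 at the transition state was 0.52 Å too long. How far has the ring bond stretched? It starts with C6-C3 at 1.45 Å at the reactant end of the path and the saddle point shows C6-C3 at 1.56 Å at the transition state. The forecast of 2.00 Å for C6-C3 was 0.44 Å too long. The remaining contact is C4-C3 at 2.57 Å.

Lengths alone leave open how much bonding has changed, and that calls for a definition: the charges are IAO charges and the bond orders are of Wiberg's kind, in the IAO basis, at B3LYP-D3(BJ)/def2-SVP. By that measure C8-C6 stands at 70% of its change in bond order at the transition state, while C6-C3 stands at 20% of its change in bond order. For the other new bond, C4-C3 stands at 7% of its change in bond order. And the electrons that move between the molecules? In the calculation partner B has given up 0.41 e of charge at the transition state. What does the average say? On average the three forming and breaking bonds stand at 32% of their change in bond order at the transition state. Regarding the place of the saddle point on the path, the blind forecast that the transition state would be central does not hold: the saddle point is early.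

How high is the climb, and from where is it counted? The convention comes before the number: barriers are counted from the complex of the two partners; unless something else is named they are given in electronic energy, in the gas phase, at ωB97M-V/def2-TZVP//B3LYP-D3(BJ)/def2-SVP. Does the choice of functional matter? Two other functionals give a barrier in electronic energy above the complex of the two partners at B3LYP-D3(BJ)/def2-SVP in the gas phase that comes to 41.6 kcal/mol and a barrier in electronic energy above the complex of the two partners at M06-2X/def2-TZVP//B3LYP-D3(BJ)/def2-SVP in the gas phase that comes to 42.6 kcal/mol. The reference functional yields a barrier in electronic energy above the complex of the two partners at ωB97M-V/def2-TZVP//B3LYP-D3(BJ)/def2-SVP in the gas phase that comes to 41.5 kcal/mol. For the height, the blind forecast of 20.0 kcal/mol for the barrier in electronic energy above the complex of the two partners at ωB97M-V/def2-TZVP//B3LYP-D3(BJ)/def2-SVP in the gas phase was 21.5 kcal/mol too low.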